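`CC(C)[C:3]#[N+:8][O-:2].FC(F)(F)[C:1]#[CH:5]>>CC(C)[c:3]1[n:8][o:2][cH:5][c:1]1C(F)(F)F`

`CC(C)[C:3]#[N+:8][O-:2].CS[C:1]#[CH:5]>>CS[c:1]1[c:3](C(C)C)[n:8][o:2][cH:5]1`

Read from left to right, both reactions drawn here are of one class: each is a 1,3-dipolar cycloaddition of a nitrile oxide to an alkyne.

One change separates the two drawings: the trifluoromethyl member has a trifluoromethyl group on C1 of the alkyne, and the methylthio member has a methylthio group on that same carbon, attached through sulfur. The other partner is the same molecule in both reactions, a nitrile oxide with an isopropyl group on C3. Its reacting chain runs C3, N8, O2: C3 is triply bonded to N8, which carries the positive charge, and N8 is singly bonded to O2, which carries the negative charge. In the alkyne, C1 is triply bonded to C5, and C5 is the end carbon with a hydrogen on it. Two bonds form in both reactions, C3-C1 and O2-C5. No bond is drawn as breaking: C3-N8 and C1-C5 are triple bonds in the starting molecules and ring bonds in the products. The changed group therefore sits directly on an atom that gains a bond. Each product is an isoxazole, a five-membered ring of C3, N8, O2, C5 and C1, with the isopropyl group on C3, the changed group on C1 and a hydrogen on C5.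

No lower barrier is named where the two lie within 1.0 kcal/mol; the kind of energy and the medium stay the same throughout: electronic energy, in the gas phase; the geometries come from B3LYP-D3(BJ)/def2-SVP for both levels; the zero of both barriers is the separated molecules.

At M06-2X/def2-TZVP the calculation gives 12.5 kcal/mol for the trifluoromethyl member and 15.7 kcal/mol for the methylthio member; the trifluoromethyl member's is the lower by 3.2 kcal/mol.

At ωB97M-V/def2-TZVP the barrier is 9.5 kcal/mol for the trifluoromethyl member and 12.6 kcal/mol for the methylthio member; between the two lies a gap of 3.1 kcal/mol, the trifluoromethyl member being the lower.

With the change of level the trifluoromethyl member's barrier moves by -3.0 kcal/mol and the methylthio member's by -3.1 kcal/mol; the methylthio member's barrier less the trifluoromethyl member's makes a gap of +3.2 kcal/mol before the change and of +3.1 kcal/mol after, a move of 0.1 kcal/mol.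

Over 343 counted pairs, made of 235 reactions of this class, by size, the median move is 3.1 kcal/mol for a barrier and 0.2 kcal/mol for a gap, and eight gaps of ten move by 0.5 kcal/mol or less; taken over the 170 pairs whose gap is called at M06-2X/def2-TZVP: the same order at ωB97M-V/def2-TZVP in 153, the other order in none, too close to call in 17; the class's count takes in this pair too.

For a further pair of this class, the gap at ωB97M-V/def2-TZVP is estimated as the gap at M06-2X/def2-TZVP, plus or minus 0.5 kcal/mol in eight cases of ten; a barrier by itself moves by 3.1 kcal/mol in the median, at least twice as far as a gap (0.2 kcal/mol); what is counted is what the change of level does to a pair's gap, not the error of either level.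

For this pair the gap's move is 0.1 kcal/mol: within the 0.5 kcal/mol that covers eight cases of ten; the trifluoromethyl member has the lower barrier at M06-2X/def2-TZVP and at ωB97M-V/def2-TZVP alike: the order holds.

How often such an estimate holds was counted on some computed cases of the class; for further cases it may hold less often.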